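The question is what barrier this step has, where it stands among the steps of its class, and what to allow for on a next step of that class.

In the reaction as drawn, `C[Si](C)(C)[C:5]1=[CH:6][CH2:8]O[CH2:7]1>>C[Si](C)(C)[c:5]1[cH:6][cH:8]o[cH:7]1.[H][H]`, a trimethylsilyl group sits on C5, and C5 is bonded to C7, one of the two carbons that give up a hydrogen. As drawn, from left to right, this step is a loss of dihydrogen from a five-membered ring (a 1,4-elimination across the ring).

The reactant is a dihydrofuran: its five-membered ring holds C5, C6, C8, C7 and one oxygen atom, and its one ring double bond joins C5 and C6. The oxygen atom stands between C7 and C8, so both carbons that give up a hydrogen are bonded to it. C7 and C8 are each methylene carbons and carry two hydrogens: H7 is one of the pair on C7, H8 one of the pair on C8. C6 carries one hydrogen and is bonded to C8. C5 carries the silicon atom and no hydrogen.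

The C7-H7 bond breaks and the H8-C8 bond breaks. The H8-H7 bond forms, so these two hydrogens leave the ring as one molecule of dihydrogen. Within the ring, C8-C6 rises to a double bond, C5-C7 rises to a double bond, and C6-C5 drops to a single bond. The new ring is a furan with two carbon-carbon double bonds, the trimethylsilyl group on C5, and one hydrogen on each of C6, C7 and C8.

Electronic energies in the gas phase, barriers from the reactant at its lowest located minimum; both levels on geometries from B3LYP-D3(BJ)/def2-SVP. The barrier of this step: 51.5 kcal/mol at B3LYP/def2-SVP; 50.2 kcal/mol at B3LYP-D3(BJ)/def2-SVP; the move, -1.3 kcal/mol. Eight of ten of the 149 steps of its class computed alike show a move between -2.1 kcal/mol and -0.9 kcal/mol, with a median of -1.5 kcal/mol: this step lies inside that span. Add the class's median to a barrier at B3LYP/def2-SVP: in eight of ten or more of these steps the sum lay within 0.6 kcal/mol of the barrier at B3LYP-D3(BJ)/def2-SVP; on a next step of the class allow for as much. Tried on this step: 50.0 kcal/mol expected, 50.2 kcal/mol found at B3LYP-D3(BJ)/def2-SVP: off by 0.2 kcal/mol, inside the allowance.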